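Bonds to make and break, straight from the labels in `COC(=O)[C@:2]12[C@@H](C)[C@H](OC)[C@H:9]([CH:8]=[CH:4]1)[O:1][C:6]2=O>>COC(=O)[C:2]1=[CH:4][CH:8]=[CH:9][C@@H](OC)[C@@H]1C.O=[C:6]=[O:1]`: C2-C6 and C9-O1 break, and no bond forms between atoms that start out unconnected.

The step drawn here, read from left to right, is a retro-Diels-Alder loss of carbon dioxide from the bicyclic adduct of a 2-pyrone and an alkene.

Start with the reactant. `COC(=O)[C@:2]12[CH:4]=[CH:8][C@H:9]([O:1][C:6]1=O)[C@@H](OC)[C@@H]2C` is a cage with two bridgehead atoms, C2 and C9, joined by three bridges of two atoms each. One bridge is the alkene: C4 is bonded to C2, C8 is bonded to C9, and C4-C8 is drawn double. Another bridge is the lactone: C6 is bonded to C2, O1 is bonded to C9, and O1-C6 is the single bond inside the ring ester. The remaining bridge is saturated: a carbon carrying a methyl group is bonded to C2, and a carbon carrying a methoxy group is bonded to C9.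

Now what stands on the reacting atoms. C2 is quaternary: beside its three ring bonds it carries the methyl ester group, so C2 holds two carbonyl carbons, C6 and the ester carbon. C6 carries a carbonyl oxygen beside O1. C9, C4 and C8 each carry one hydrogen, and O1 carries nothing further. The methyl group is one atom away from C2, and the methoxy group is one atom away from C9.

Taking C6 out with both its oxygens leaves carbon dioxide, `O=[C:6]=[O:1]`, and the cyclohexadiene `COC(=O)[C:2]1=[CH:4][CH:8]=[CH:9][C@@H](OC)[C@@H]1C`. In the departing fragment, O1-C6 rises to a double bond, and the carbonyl oxygen on C6 keeps the double bond it already has. In the ring left behind, C2-C4 rises to a double bond, C4-C8 drops to a single bond, and C8-C9 rises to a double bond. The six-membered carbon ring of the cage stays intact: C2, C4, C8, C9 and the two saturated carbons. The ester group stays on C2, which is now one end of the diene, with C9 at the other end. The carbons bearing the methyl and methoxy groups are stereocentres on both sides of the arrow as drawn, and none of their bonds change. One molecule goes in, and two come out.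

How far a bond has come means the share that it has made of its change in Wiberg bond order between the path's two ends; energies are electronic, at B3LYP-D3(BJ)/def2-SVP, in the gas phase, counted from the minimum at the reactant end of the path.

29.3 kcal/mol is the barrier, -13.3 kcal/mol the reaction energy.

At the saddle point C2-C6 measures 1.82 Å (bond order 0.56) and C9-O1 measures 2.13 Å (bond order 0.29).

At the saddle point the two breaking bonds have come 54% of their way on the mean; its class, 246 steps computed alike, has a median of 54%, with eight of ten from 53% to 55%: this step lies at that median.

Up to a reaction energy of -9.5 kcal/mol, their median, these steps make up the more downhill half, with saddle points at a median of 54%; the other half at 54%: within a point of each other: in this class the two halves do not part; this step is of the more downhill half.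

Beside two other classes computed alike, from the most downhill on, each with its median reaction energy and the median of how far the bonds have come at its saddle points: a 1,3-dipolar cycloaddition of an azide to an alkyne, 204 steps: -66.6 kcal/mol, 22%; this step's class, 246 steps: -9.5 kcal/mol, 54%; an azide-tetrazole ring closure, 421 steps: +1.0 kcal/mol, 36%.

In 0 of every 100 steps of this step's class the bond that stands in C2-C6's place is further along at the saddle point than the one in C9-O1's, in 100 the other way round; in 0 the two are level or no call can be made; in this step C9-O1 is the further along.

On a next step of this step's class allow for one point to either side of the class's median: eight of ten or more of its steps lie within that. On the same geometries the more reliable ωB97M-V/def2-TZVP gives this step a barrier of 36.5 kcal/mol and a reaction energy of -9.0 kcal/mol. At ωB97M-V/def2-TZVP the median reaction energy for the azide-tetrazole ring closure would be about -5 kcal/mol in place of +1.0 kcal/mol, so over half of the steps counted for it are downhill, not uphill.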